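Which bonds are made and which are broken in `c1coc(-[c:9]2[n:11][n:2][cH:5][n:4][n:6]2)n1.[CH:10]#[CH:7]>>c1coc([C@@:9]23[N:11]=[N:2][C@@H:5]([N:4]=[N:6]2)[CH:10]=[CH:7]3)n1`?

The step drawn here, read from left to right, is a Diels-Alder reaction of an azine with an alkyne.

Two bonds have to be made, C5-C10 and C9-C7, and the other bonds that change stay in place at a new order. On the left stands `[cH:5]1[n:2][n:11][c:9](-c2ncco2)[n:6][n:4]1`, a six-membered ring of four nitrogens and two carbons, with C9 and C5 across the ring from each other. N11 and N2 link these two carbons on one side of the ring, N4 and N6 on the other. C9 carries an oxazole ring, joined through the carbon that lies between that ring's oxygen and nitrogen, and C5 carries a hydrogen. The partner is `[CH:10]#[CH:7]`, acetylene, whose carbons C10 and C7 carry one hydrogen each. On the right stands a single molecule, `c1coc([C@:9]23[CH:7]=[CH:10][C@H:5]([N:4]=[N:6]2)[N:2]=[N:11]3)n1`, a bicyclic cage with C9 and C5 as its bridgeheads and three bridges of two atoms each. Any two of the three bridges make up a six-membered ring. C5-N4, C5-N2, N6-C9 and N11-C9 each drop to a single bond. N4-N6 and N2-N11 each rise to a double bond and form two of the bridges. C10-C7, a triple bond in the alkyne, is a double bond in the third bridge.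

Energies, geometries and harmonic frequencies alike come from B3LYP-D3(BJ)/def2-SVP, gas phase; the class is one in which two molecules become one; both reaction energies are differences between the separate, relaxed molecules of the two sides, product side less reactant side; each species counts as an ideal gas at 1 atm, 298.15 K; what is called the entropy term is minus the temperature times the change of entropy: plus where entropy is lost, minus where it is gained. For this step the calculation gives a reaction energy of -43.2 kcal/mol in electronic energy and of -28.2 kcal/mol in free energy: its correction is +15.0 kcal/mol. +12.8 kcal/mol is the entropy term by itself: two freely moving molecules have become one, which trades translation and rotation for vibration; zero-point energy and thermal enthalpy make up the other +2.2 kcal/mol of the correction. Whatever the class, over 30,148 computed steps in which two molecules become one, the largest with 28 non-hydrogen atoms, the corrections have their median at +18.1 kcal/mol; +16.0 kcal/mol to +19.8 kcal/mol holds four in five; so the rule by the count of molecules reads, for a step of no known class: its electronic reaction energy plus 18.1 kcal/mol, with 2.1 kcal/mol as the margin. The margin is too narrow for some kinds of joining, though, whose correction is only about 15 kcal/mol. Within the class, over 182 counted steps, the correction has its median at +17.7 kcal/mol; +15.7 kcal/mol to +19.3 kcal/mol holds four of five; the step told here stands under that range. The reaction energy in free energy of a further step of this class is estimated as its electronic reaction energy plus 17.7 kcal/mol, the margin being 2.0 kcal/mol (how far that range reaches from its median: at least four in five of the counted steps stay within that margin); neither margin says how accurate a reaction energy is at this level: each measures the spread of the correction. The rule by the count of molecules, worked on this step, gives -25.1 kcal/mol where the calculation has -28.2 kcal/mol: 3.1 kcal/mol apart, outside that rule's margin of 2.1 kcal/mol. The class's rule on this step: -43.2 kcal/mol plus 17.7 kcal/mol gives -25.5 kcal/mol, which lies 2.7 kcal/mol from the computed -28.2 kcal/mol, outside the class's margin of 2.0 kcal/mol; of the two the class's rule lands nearer.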